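`CC[C:4]1=[CH:2][S:5][C:6](C)(C)[CH:3]=[CH:8]1>>CC/[C:4]([CH:2]=[S:5])=[CH:8]/[CH:3]=[C:6](C)C`

`C[C:6]1(C)[CH:3]=[CH:8][C:4](c2cccc([N+](=O)[O-])c2)=[CH:2][S:5]1>>C[C:6](C)=[CH:3]/[CH:8]=[C:4](/c1cccc([N+](=O)[O-])c1)[CH:2]=[S:5]`

One class holds both reactions shown: taken from left to right as drawn, either one is a six-electron ring opening of a 2H-thiopyran, in which the bond from sulfur to the saturated ring carbon breaks, to an open-chain thiocarbonyl compound with a cis middle double bond.

Both the ethyl member and the 3-nitrophenyl member have the same reacting skeleton. On the left-hand side of each stands a ring of six atoms in the sequence S5, C2, C4, C8, C3, C6, closed by the bond from C6 back to S5. C6 is the saturated ring carbon and carries two methyl groups. The ring has two carbon-carbon double bonds, C4-C2 and C3-C8, with the single bond C8-C4 between them. On the right-hand side of each stands an open chain with S5 at one end and C6 at the other. The ring bond S5-C6 is gone. The right-hand side has three double bonds that the left-hand side lacks: S5-C2 rises to a double bond, the thiocarbonyl group; C8-C4 rises to a double bond in the middle of the chain; and C6-C3 rises to a double bond at the dimethyl end. C4-C2 and C3-C8 each drop to a single bond.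

The one group that is changed sits on C4: an ethyl group in the ethyl member, a 3-nitrophenyl group in the 3-nitrophenyl member. On the left-hand side it is attached to the ring at C4, an atom whose bonds change. On the right-hand side it stands on the same atom, at the middle double bond of the chain. The broken bond S5-C6 does not touch C4: C2 stands between C4 and S5, and C8 and C3 stand between C4 and C6.

At neither level is a structure relaxed again: reactants and products stand as optimised at B3LYP-D3(BJ)/def2-SVP; lower means more negative or less positive, and a lower member is named only where the two differ by more than 1.0 kcal/mol; what is compared throughout is the electronic reaction energy in the gas phase; right-hand side less left-hand side, taken between the reactant and the product, each at its lowest located minimum: that is either member's reaction energy.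

At B3LYP-D3(BJ)/def2-SVP the reaction energy of the ethyl member is 10.5 kcal/mol and that of the 3-nitrophenyl member 12.9 kcal/mol; the ethyl member's reaction energy is the lower of the two, by 2.4 kcal/mol.

At B3LYP-D3(BJ)/def2-TZVP, 10.3 kcal/mol is computed as the reaction energy of the ethyl member, 12.4 kcal/mol as that of the 3-nitrophenyl member; the difference comes to 2.1 kcal/mol, and the lower value belongs to the ethyl member.

Run the 3-nitrophenyl member's reaction forwards and the ethyl member's backwards, on paper: the energy of that exchange is the 3-nitrophenyl member's reaction energy less the ethyl member's.

Between B3LYP-D3(BJ)/def2-SVP and B3LYP-D3(BJ)/def2-TZVP the shifts in reaction energy are -0.2 kcal/mol for the ethyl member, -0.5 kcal/mol for the 3-nitrophenyl member; the difference between the two changes by 0.3 kcal/mol, from +2.4 kcal/mol to +2.1 kcal/mol.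

In this class, where 263 pairs of 242 reactions are counted, 0.4 kcal/mol is the median size of a difference's change, 0.6 kcal/mol that of a reaction energy's shift; in eight pairs out of ten the change is 0.7 kcal/mol or less; a lower member can be named at B3LYP-D3(BJ)/def2-SVP in 222 pairs: at B3LYP-D3(BJ)/def2-TZVP the same member is lower in 216, the other in none, and the call is too close in 6; this pair was itself counted for the class.

On a further pair from this class, no correction is applied: the difference at B3LYP-D3(BJ)/def2-SVP is taken over at B3LYP-D3(BJ)/def2-TZVP, and eight times out of ten that misses by 0.7 kcal/mol or less; of the 222 ranked pairs the ranking survives in 216; a difference changes by 0.4 kcal/mol in the median, a reaction energy on its own shifts by 0.6 kcal/mol: more, though not twice as much; the 0.7 kcal/mol reflects how the differences scatter, not how accurate either level is.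

The rule, applied to this pair, misses by 0.3 kcal/mol, within the 0.7 kcal/mol allowed; and the ethyl member keeps the lower reaction energy from B3LYP-D3(BJ)/def2-SVP to B3LYP-D3(BJ)/def2-TZVP.

How often such an estimate holds was counted on some computed cases of the class; for further cases it may hold less often.

B3LYP-D3(BJ)/def2-TZVP puts the reaction energies too low: on the same geometries ωB97M-V/def2-TZVP gives +17.5 kcal/mol for the ethyl member and +19.1 kcal/mol for the 3-nitrophenyl member.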